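Let us start with what stands on the board. The first molecule, `C[N-:4][N+:5]#[C:1]C(F)(F)F`, is a chain of three reacting atoms: N4 bears a methyl group and a formal negative charge, N5 in the middle bears a formal positive charge, and C1 bears the trifluoromethyl group. The second, `NC(=O)[CH:2]=[CH2:7]`, is an alkene: C2 bears the primary amide group, and C7 is a plain methylene end. In the product `C[N:4]1[N:5]=[C:1](C(F)(F)F)[CH2:7][C@@H:2]1C(N)=O` two new bonds stand: C1-C7 forms and N4-C2 forms. The triple bond C1-N5 drops to a double bond, and C7-C2 drops to a single bond. The amide carbon thus ends up next to the methylated nitrogen, and the methylene end next to the carbon with the trifluoromethyl group. At the saddle point the reacting atoms form a ring of five atoms.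

How high is the barrier? And what do we mean when we say the word? Our convention is this: what follows is electronic energy at ωB97M-V/def2-TZVP on geometries from B3LYP-D3(BJ)/def2-SVP in the gas phase wherever nothing else is named, with each barrier counted from the separated molecules.

On that footing we write down a 4.1 kcal/mol barrier in electronic energy above the separated molecules at ωB97M-V/def2-TZVP//B3LYP-D3(BJ)/def2-SVP in the gas phase. Now we walk through the kinds of energy, one at a time. With the vibrations' ground level included, we have a 5.2 kcal/mol barrier in electronic energy with zero-point energy above the separated molecules at ωB97M-V/def2-TZVP//B3LYP-D3(BJ)/def2-SVP in the gas phase. Next on the board is a 4.7 kcal/mol barrier in enthalpy above the separated molecules at ωB97M-V/def2-TZVP//B3LYP-D3(BJ)/def2-SVP in the gas phase. What does the free energy do? The same saddle point shows a 19.1 kcal/mol barrier in free energy (harmonic, 1 atm) above the separated molecules at ωB97M-V/def2-TZVP//B3LYP-D3(BJ)/def2-SVP in the gas phase.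

The soft vibrations need a word. In the treatment after Grimme, the entropy of each vibration lies between that of a harmonic oscillator and that of a free rotor, closer to the rotor the softer the vibration is, while zero-point energy and enthalpy stay harmonic. Treated this way, the step has a 19.3 kcal/mol barrier in free energy (low modes after Grimme, 1 atm) above the separated molecules at ωB97M-V/def2-TZVP//B3LYP-D3(BJ)/def2-SVP in the gas phase. For the other standard state we note a 17.4 kcal/mol barrier in free energy (low modes after Grimme, 1 M) above the separated molecules at ωB97M-V/def2-TZVP//B3LYP-D3(BJ)/def2-SVP in the gas phase.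

What do other levels make of the same geometries? Side by side, keeping the structures of the saddle point and of the minima on both sides as B3LYP-D3(BJ)/def2-SVP gave them, the barrier in electronic energy above the separated molecules in the gas phase is -1.3 kcal/mol at B3LYP-D3(BJ)/def2-SVP, 5.5 kcal/mol at M06-2X/def2-TZVP, 3.4 kcal/mol at ωB97X-D/6-311+G(d,p), 5.3 kcal/mol at ωB97X-D/def2-TZVP and 4.1 kcal/mol at ωB97M-V/def2-TZVP. Against the geometry's own level, going from B3LYP-D3(BJ)/def2-SVP to M06-2X/def2-TZVP//B3LYP-D3(BJ)/def2-SVP, in electronic energy in the gas phase, raises the barrier, counted from the separated molecules, by 6.8 kcal/mol. Likewise, going from B3LYP-D3(BJ)/def2-SVP to ωB97X-D/def2-TZVP//B3LYP-D3(BJ)/def2-SVP, in electronic energy in the gas phase, raises the barrier, counted from the separated molecules, by 6.6 kcal/mol. And with the remaining basis, going from B3LYP-D3(BJ)/def2-SVP to ωB97X-D/6-311+G(d,p)//B3LYP-D3(BJ)/def2-SVP, in electronic energy in the gas phase, raises the barrier, counted from the separated molecules, by 4.7 kcal/mol.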